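I start with the reaction as drawn for the 2-furyl member: `Br[C:1]([CH:6]=[CH2:2])=[CH2:3].c1coc(C[CH:4]=[O:5])c1>>Br[C:1]1=[CH:6][CH2:2][C@@H:4](Cc2ccco2)[O:5][CH2:3]1`. Bromine sits on C1, an inner carbon of the diene. C2 and C3 are the two methylene ends. C6 stands next to C2, and C1 stands next to C3. C4 is the aldehyde carbon and O5 is its oxygen. C2-C4 forms and C3-O5 forms, and the product is a ring of six atoms.

Now the one change. The diene stays the same in both members. In the aldehyde `[O:5]=[CH:4]Cc1ccco1`, C4 carries one methylene and then the furan ring. In the aldehyde `[O:5]=[CH:4]CCc1ccccc1`, C4 carries two methylenes and then the phenyl ring. So the change sits on the substituent of C4, an atom that gains a bond. I commit to that as the place to watch.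

What would this do from the structures alone? The forecaster reasoned that neither ring is conjugated with the carbonyl. It expected only a weak inductive effect, with the furan ring withdrawing slightly through its single methylene. That should leave C4 slightly more electrophilic. The forecaster pictured the closer furan ring folding back over the diene for a little extra stabilization. Against that, it thought the nearer ring would get in the way a little. The forecaster concluded that the two barriers would be nearly the same, with the 2-furyl member marginally lower.

Unless something else is named, an energy here is an electronic energy at ωB97M-V/def2-TZVP on geometries from B3LYP-D3(BJ)/def2-SVP in the gas phase and a barrier is counted from the separated molecules. The blind forecast that the two barriers would come out about the same does not hold: the barrier in electronic energy above the separated molecules at ωB97M-V/def2-TZVP//B3LYP-D3(BJ)/def2-SVP in the gas phase for the benzyl member, 28.2 kcal/mol, is higher than that for the 2-furyl member, 23.6 kcal/mol. On the size of the gap, the blind forecast of 0.6 kcal/mol for the gap between the two barriers in electronic energy above the separated molecules at ωB97M-V/def2-TZVP//B3LYP-D3(BJ)/def2-SVP in the gas phase came out 4.0 kcal/mol too small. Stated from the 2-furyl side, the barrier in electronic energy above the separated molecules at ωB97M-V/def2-TZVP//B3LYP-D3(BJ)/def2-SVP in the gas phase of the 2-furyl member lies 4.6 kcal/mol below that of the benzyl member.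

Now I look at the transition states. The change sits on C4. The bond to ask about now is C2-C4. In the optimised structures, C2-C4 at the transition state of the 2-furyl member, 2.04 Å, is shorter than that bond at the transition state of the benzyl member, 2.08 Å. I move to the other new bond, at the oxygen end. There, C3-O5 at the transition state of the 2-furyl member, 2.01 Å, is longer than that bond at the transition state of the benzyl member, 1.97 Å.

I still need a measure of progress. The bond orders are of Wiberg's kind, in the IAO basis, at B3LYP-D3(BJ)/def2-SVP. On that measure, the two members are about the same in the share of its change in bond order that C2-C4 has made and the share of its change in bond order that C3-O5 has made, all at the transition state. As for the place on the path, the transition state is central in both members. Where the step ends, the reaction energy in electronic energy between the separate, relaxed molecules of the two sides at ωB97M-V/def2-TZVP//B3LYP-D3(BJ)/def2-SVP in the gas phase for the benzyl member, -29.7 kcal/mol, and that for the 2-furyl member, -30.7 kcal/mol, are about the same.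

One pair of barriers remains for me to read. The barrier in electronic energy above the separated molecules at B3LYP-D3(BJ)/def2-SVP in the gas phase for the benzyl member, 22.2 kcal/mol, is higher than that for the 2-furyl member, 18.5 kcal/mol.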